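What could the forecaster see, and what was hidden from it? It saw the open chain `C/[N:4]=[C:6](\C)[N:2]=[C:8]=[CH:9]C` and the ring `C[N:4]1[CH:9](C)[C-:8]=[N+:2]=[C:6]1C`, the bonds that change, and the method. It saw no energy, no length and no bond order.

The drawings alone say this. The chain runs from N4 through C6, N2 and C8 to C9, five atoms in a row. C9-N4 forms, so a ring of five atoms closes. In the product as drawn, C8 bears a formal negative charge and N2 a formal positive one, and N2 is drawn with a double bond to each of its two ring neighbours. N4, C6 and C9 each carry a methyl group.

From there the forecaster reasoned that a nucleophile would normally go for the middle carbon C8 of the cumulated unit. It reasoned that closing onto the end carbon C9 would push negative charge onto C8 and leave N2 positive. The doubly bonded unit around N2 should want to be linear, and the forecaster thought that a small ring could take it up only when bent. The forecaster concluded that the product would lie above the reactant in energy. It therefore expected a late saddle point, with the new bond already short and the ring almost closed. The forecaster judged the methyl groups to be mostly spectators whose effects should roughly cancel. The forecaster thought that spreading the positive charge over N2 and C6 would help somewhat, but that it could not pay for the bending. The barrier should accordingly exceed that of an ordinary ring closure of a neutral conjugated chain.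

What has to be known first? Whether the path is as plain as the drawing makes it. According to the calculation, the path has a single stage, and the saddle point carries a single imaginary frequency of 452i cm-1.

How close have the two ends come there? The calculation gives C9-N4 measuring 1.93 Å at the transition state, to be set beside C9-N4 measuring 1.48 Å at the product end of the path. On this distance: the blind forecast of 1.95 Å for C9-N4 at the transition state was 0.02 Å too long, which counts as a hit.

A distance alone does not tell how much of a bond exists, and a measure has to be agreed on: by bond order is meant the Wiberg bond order in the IAO basis, by charge the IAO charge, at B3LYP-D3(BJ)/def2-SVP. With that measure the calculation finds a C9-N4 bond order of 0.44 at the transition state, and C9-N4 stands at 48% of its change in bond order. What of the rest of the ring? Along the cumulated end the calculation gives a C9-C8 bond order of 1.43 and an N2-C8 bond order of 1.74. On the amidine side it gives a C6-N4 bond order of 1.70 and a C6-N2 bond order of 1.10. Where does the charge on the two joining atoms stand? For the carbon the calculation has C9 with a charge of -0.27 e at the reactant end of the path and then C9 with a charge of -0.04 e at the transition state. For the nitrogen it has N4 with a charge of -0.29 e at the reactant end of the path and N4 with a charge of -0.20 e at the transition state. On the place of the saddle point along the path: the blind forecast that the transition state would be late does not hold: the transition state is central.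

Only the energies remain, and they need a convention: unless something else is named, an energy here is an electronic energy at M06-2X/def2-TZVP on geometries from B3LYP-D3(BJ)/def2-SVP in the gas phase, and a barrier is counted from the minimum at the reactant end of the path. Where does the ring lie relative to the chain? The calculation gives a 20.6 kcal/mol reaction energy in electronic energy between the minima at the two ends of the path at M06-2X/def2-TZVP//B3LYP-D3(BJ)/def2-SVP in the gas phase. How high is the climb to the saddle point? The calculation gives a barrier in electronic energy above the minimum at the reactant end of the path at M06-2X/def2-TZVP//B3LYP-D3(BJ)/def2-SVP in the gas phase that comes to 36.6 kcal/mol. On that height: the blind forecast of 40.0 kcal/mol for the barrier in electronic energy above the minimum at the reactant end of the path at M06-2X/def2-TZVP//B3LYP-D3(BJ)/def2-SVP in the gas phase was 3.4 kcal/mol too high.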